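The reactant is a urea in which one of the two nitrogens carries a methyl group and a propyl group: `C[N:9](C(N)=O)[CH2:8][CH2:4]C>>[H]/[C-:8]=[N+:9](\C)C(N)=O.C[CH3:4]`. A carbon-hydrogen bond forms, a carbon-carbon bond breaks, a carbon-hydrogen bond breaks and a carbon-nitrogen single bond becomes a double bond: this pattern the step shares with the other members of its class, steps that start from one molecule, all from two public data sets, all recomputed at one level. Of a structure only the changing bonds, and which of them have an atom in common, decide on membership; 10 non-hydrogen atoms is the largest member's size. N9 is that substituted nitrogen, and its third bond goes to the carbonyl carbon of the urea, whose other nitrogen is an unsubstituted amino group. The propyl group is attached to N9 through C8, a methylene carbon with two hydrogens, one of them H8. C4 is the neighbouring carbon of the chain, a second methylene, and it carries the terminal methyl group. H8 passes from C8 to C4: the C8-H8 bond breaks and the C4-H8 bond forms. The C8-C4 bond breaks in the same step, which separates C4 and its methyl group from the carbon on nitrogen. At the saddle point C4, C8 and H8 form a ring of three atoms, and N9 lies outside it. C8-N9 rises to a double bond. In the urea product `[H]/[C-:8]=[N+:9](\C)C(N)=O`, C8 bears one hydrogen and a formal negative charge and N9 bears a formal positive charge, while C4 now bears the former H8 in ethane, `CC`. One level throughout, B3LYP-D3(BJ)/def2-SVP, gas phase, geometries and harmonic frequencies included; in this class one molecule passes through the saddle point; each barrier is taken from the minimum at the reactant end of the path. To the electronic barrier is added the change in zero-point energy, the energy that a molecule's vibrations keep even at absolute zero. This step's barrier is 73.9 kcal/mol in electronic energy and 69.0 kcal/mol with zero-point energy: a correction of -4.9 kcal/mol. Four in five of 89 counted steps of the class show a correction from -5.6 kcal/mol to -4.2 kcal/mol, median -5.0 kcal/mol; this step's correction lies inside that range. Taking 5.0 kcal/mol off the electronic barrier of each of these steps gave the one with zero-point energy to within 0.8 kcal/mol in at least four cases in five: the margin to keep. On this step the rule predicts 68.9 kcal/mol, the calculation finds 69.0 kcal/mol, 0.1 kcal/mol away, inside the margin.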